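The 4-fluorophenyl member: `O=[c:3]1[o:8][n:4][c:2](-[c:5]2ccc(F)cc2)[o:9]1>>O=[C:3]=[O:8].Fc1cc[c:5]([N:4]=[C:2]=[O:9])cc1`. The 2-pyridyl member: `O=[c:3]1[o:8][n:4][c:2](-[c:5]2ccccn2)[o:9]1>>O=[C:3]=[O:8].c1cc[c:5]([N:4]=[C:2]=[O:9])nc1`. The two reactions shown share their class: either one, taken from left to right as drawn, is a loss of carbon dioxide from a dioxazolone to an isocyanate (the Lossen type).

Both members start from the same five-membered ring with a carbonyl group on it, and both end in two separate molecules, carbon dioxide and an isocyanate. On the left-hand side, C3 carries the carbonyl oxygen and is bonded to O8 and O9, N4 stands between O8 and C2, and C2 is bonded to O9. On the right-hand side, C3 and O8 belong to carbon dioxide with the carbonyl oxygen, and the isocyanate is the chain C5, N4, C2, O9. One new bond forms, C5-N4. Three bonds break: C5-C2, N4-O8 and C3-O9. C2-O9 and O8-C3 are double bonds on the right-hand side. The one group changed is the ring attached through C5: a 4-fluorophenyl group in the 4-fluorophenyl member, a 2-pyridyl group in the 2-pyridyl member. That group stands on C2 on the left-hand side and on N4 on the right-hand side, and C5, its point of attachment, is itself an atom whose bonds change. In the 2-pyridyl member the ring nitrogen is bonded directly to C5, next to that atom. In the 4-fluorophenyl member the fluorine stands on the ring carbon opposite C5, further off.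

A difference of 1.0 kcal/mol or less is too close to call; above that, the lower reaction energy is the more negative or less positive one; for both members the reaction energy is taken between the separate, relaxed molecules of the two sides, right-hand side less left-hand side; structures are not part of the comparison: reactants and products are those optimised at B3LYP-D3(BJ)/def2-SVP for both levels; the reaction energies compared are electronic ones, for the gas phase. The 4-fluorophenyl member's reaction energy at B3LYP-D3(BJ)/def2-SVP amounts to -40.4 kcal/mol, the 2-pyridyl member's to -47.1 kcal/mol: the 2-pyridyl member is lower in reaction energy by 6.7 kcal/mol. At ωB97M-V/def2-TZVP, -37.3 kcal/mol is computed as the reaction energy of the 4-fluorophenyl member, -44.5 kcal/mol as that of the 2-pyridyl member: the 2-pyridyl member is lower in reaction energy by 7.2 kcal/mol. Run the 2-pyridyl member's reaction forwards and the 4-fluorophenyl member's backwards, on paper: the energy of that exchange is the 2-pyridyl member's reaction energy less the 4-fluorophenyl member's. As the level changes, the 4-fluorophenyl member's reaction energy shifts by +3.1 kcal/mol, the 2-pyridyl member's by +2.6 kcal/mol; that takes the difference from -6.7 kcal/mol to -7.2 kcal/mol: a change of 0.5 kcal/mol. The count for this class covers 269 pairs built from 190 reactions: the median sizes are 3.2 kcal/mol for the shift of a reaction energy and 0.2 kcal/mol for the change of a difference; in eight pairs out of ten the change stays at 0.4 kcal/mol or less; for the 104 pairs that can be ranked at B3LYP-D3(BJ)/def2-SVP, the ranking at ωB97M-V/def2-TZVP is the same in 98, reversed in none and too close to call in 6; this pair is one of the pairs counted for the class. On a further pair from this class, estimate the difference at ωB97M-V/def2-TZVP by the one at B3LYP-D3(BJ)/def2-SVP; eight times out of ten the two lie within 0.4 kcal/mol; the ranking is kept in 98 of 104 ranked pairs; a difference changes by 0.2 kcal/mol in the median, a reaction energy on its own shifts by 3.2 kcal/mol: at least twice as much; what is measured is the change of level, not the error of either level. Held against that rule, this pair's difference changes by 0.5 kcal/mol, outside the rule's 0.4 kcal/mol; the ranking is the same both times: the 2-pyridyl member lies lower at B3LYP-D3(BJ)/def2-SVP and at ωB97M-V/def2-TZVP.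

How often such an estimate holds was counted on some computed cases of the class; for further cases it may hold less often.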